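`CC(=O)OC[C:4](/[CH:8]=[N:5]/C)=[N+:2]=[N-:6]`

Which bonds have to be made and broken at N5, N6, C8 and C4 in this step: `CC(=O)OC[C:4](/[CH:8]=[N:5]/C)=[N+:2]=[N-:6]>>CC(=O)OC[c:4]1[cH:8][n:5](C)[n:6][n:2]1`?

The step drawn here, read from left to right, is a ring closure of an alpha-diazoimine to a 1,2,3-triazole.

Take the bonds one at a time. N5-N6 forms; it is the one new bond on the product side, and no bond is gone. The left side is an open chain. C4 is the carbon of the diazo unit, N2 is the inner nitrogen with a formal positive charge, and N6 is the terminal nitrogen with a formal negative charge. C4 is also bonded to C8, and C8 is joined to N5 by the double bond of the imine. The right side is a neutral molecule with a five-membered ring of two carbons and three nitrogens. Written out with alternating single and double bonds, this ring has N5-C8 and C4-N2 each drop to a single bond, and C8-C4 rises to a double bond. At the reacting atoms, N5 carries a methyl group and C8 carries one hydrogen. C4 carries a methylene group linked through oxygen to the acetyl group of an acetate ester. N2 and N6 carry no substituent.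

One set of geometries, optimised at B3LYP-D3(BJ)/def2-SVP, serves both levels; each reaction energy is taken between the reactant and the product, each at its lowest located minimum; the comparison is of electronic energies in the gas phase. This step's reaction energy reads -22.9 kcal/mol at B3LYP-D3(BJ)/def2-SVP and -20.9 kcal/mol at B3LYP-D3(BJ)/def2-TZVP; that is a shift of +2.0 kcal/mol. In this class, with 92 steps counted, the median shift is +2.3 kcal/mol, with eight of ten between +1.9 kcal/mol and +2.8 kcal/mol; this step is among those counted and lies inside that span. As to a further step of the class, the reaction energy at B3LYP-D3(BJ)/def2-TZVP is estimated as the one at B3LYP-D3(BJ)/def2-SVP plus 2.3 kcal/mol, allowing 0.5 kcal/mol (how far the span above reaches from its median); what the margin covers is the shift's spread among the counted steps, not the error of either level. For this step the rule yields -22.9 kcal/mol plus 2.3 kcal/mol, that is -20.6 kcal/mol; the calculation at B3LYP-D3(BJ)/def2-TZVP has -20.9 kcal/mol, 0.3 kcal/mol away, inside the margin.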